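What could a forecaster see before any calculation? It saw the structures, the bonds marked as changing, the level, the medium and the question, and it saw no number. The step as drawn is `FC(F)(F)[C:8]([CH2:4][CH2:6][C:5](F)=[CH2:1])=[CH2:3]>>FC(F)(F)[C:8](=[CH2:4])[CH2:3][CH2:1][C:5](F)=[CH2:6]`. The step drawn here, read from left to right, is a Cope rearrangement. The molecules on the two sides of this step are the same, though atoms have changed places: the step is degenerate.

What do the drawings themselves settle? Read along the chain of the reactant: C3 is double-bonded to C8, C8 carries the trifluoromethyl group and joins C4, C4 joins C6, C6 joins C5, and C5 carries a fluorine and is double-bonded to C1. In the product C1-C3 is a new bond, and C6-C4 breaks. C5-C6 rises to a double bond, as does C4-C8. C1-C5 drops to a single bond, as does C8-C3. That much is bookkeeping. Three things stay hidden in any drawing: how long the two bonds are at the saddle point, where on the path that point lies, and how high it stands.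

On the lengths, the forecaster reasoned that C8 and C5 would become the central atoms of two allyl halves. The forecaster judged fluorine and the trifluoromethyl group to be only modestly radical-stabilising. It expected a slight tightening relative to the unsubstituted parent, with both partial bonds of one common length. On the position, the forecaster argued that reactant and product must be equal in energy. The forecaster concluded that the transition state should lie centrally on the path. On the height, the forecaster pictured a boat-shaped transition state with the barrier of the parent as its starting point. The forecaster thought that the fluorine on C5 would lower the electron density of its double bond. It reasoned that the inductive pull of the trifluoromethyl group would do the same at C8. Both effects should raise the barrier a little, and the forecaster reasoned that a zero-point correction belonged in its figure.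

Now each of these has to be tested. Is there a saddle point of the right kind at all? The optimised structure has a single imaginary frequency of 510i cm-1. Along the path the bonds change in one stage. At that saddle point the reacting atoms form a ring of six atoms, in the boat form.

A stretched bond means something only beside an ordinary one, so a yardstick comes first. The ends of the path supply it, with C6-C4 at 1.55 Å at the reactant end of the path and C1-C3 at 1.55 Å at the product end of the path. What then of the new bond at the saddle point? The optimised structure places C1-C3 at 2.12 Å at the transition state. The forecast of 2.15 Å for C1-C3 came out 0.03 Å too long, which counts as a hit. The bond that breaks needs the same check, and there the structure has C6-C4 at 2.12 Å. The forecast of 2.15 Å for C6-C4 came out 0.03 Å too long, which counts as a hit. In the motion across the saddle point, C1-C3 makes up 50% of the stretching of the two forming and breaking bonds in the imaginary mode, and C6-C4 makes up 50% of the stretching of the two forming and breaking bonds in the imaginary mode.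

Lengths alone leave open how far the bonding has moved, and that calls for a second measure. By bond order is meant the Wiberg bond order in the IAO basis, by charge the IAO charge, at B3LYP-D3(BJ)/def2-SVP. For the two bonds marked as forming and breaking, the saddle point shows a bond order of 0.45 for C1-C3 at the transition state and a bond order of 0.45 for C6-C4. The ring also holds a bond order of 1.41 for C5-C6 and a bond order of 1.41 for C4-C8. Beside them stand a bond order of 1.41 for C1-C5 and a bond order of 1.41 for C8-C3. Set against the two ends of the path, C1-C3 stands at 46% of its change in bond order, and C6-C4 stands at 54% of its change in bond order. The two forming and breaking bonds have made 50% of their change in bond order on average. The blind forecast that the transition state would be central holds: this is a central transition state.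

Has charge moved around the fluorine-bearing carbon? C5 has two neighbours in the ring, and the calculation has -0.37 e on C1 at the reactant end of the path and -0.31 e on C1 at the transition state. The other neighbour carries -0.26 e on C6 at the reactant end of the path and -0.31 e on C6 at the transition state.

That leaves the energy, and a number there is worth nothing until its terms are fixed. What follows is electronic energy with zero-point energy at ωB97M-V/def2-TZVP on geometries from B3LYP-D3(BJ)/def2-SVP in the gas phase, with each barrier counted from the minimum at the reactant end of the path, wherever nothing else is named. How do the two ends of the path compare? The calculation gives a 0.0 kcal/mol reaction energy at ωB97M-V/def2-TZVP//B3LYP-D3(BJ)/def2-SVP in the gas phase, in electronic energy with zero-point energy, between the minima at the two ends of the path. And how high is the saddle point? The climb comes out as a 41.5 kcal/mol barrier at ωB97M-V/def2-TZVP//B3LYP-D3(BJ)/def2-SVP in the gas phase, in electronic energy with zero-point energy, above the minimum at the reactant end of the path. The blind forecast of 40.0 kcal/mol for the barrier in electronic energy with zero-point energy above the minimum at the reactant end of the path at ωB97M-V/def2-TZVP//B3LYP-D3(BJ)/def2-SVP in the gas phase came out 1.5 kcal/mol too low, which counts as a hit.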